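Let us start with what the forecaster had on its board: the two structures, the bonds that change, the level and the medium. What it could not see was any energy, any length or any bond order of the calculation. We write the same thing up here: `c1ccc([C:1]([CH:9]=[C:5]=[O:6])=[O:4])cc1.FC[CH:7]=[O:2]>>FC[C@@H:7]1[O:4][C:1](c2ccccc2)=[CH:9][C:5](=[O:6])[O:2]1`. The step drawn here, read from left to right, is a [4+2] cycloaddition of an alpha-oxoketene with a carbonyl compound to a 1,3-dioxin-4-one. Partner A is `[O:6]=[C:5]=[CH:9][C:1](=[O:4])c1ccccc1`, which bears C1, O4, C5, O6 and C9, and partner B is `[O:2]=[CH:7]CF`, which bears O2 and C7.

We read the drawing atom by atom. Partner A has a phenyl ring on C1. C1 carries the carbonyl oxygen O4 and is bound to C9, and C9 is bound to C5, the cumulated carbon that ends in O6. Partner B has a fluoromethyl group on C7, and C7 is doubly bound to O2. Now we draw the arrows: O4-C7 forms and C5-O2 forms, two new bonds in the same step. The drawing asks for more. C1-C9 rises to a double bond, while O4-C1, C9-C5 and C7-O2 each drop to a single bond. The product is a six-membered ring.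

Now the reasoning from the structures alone. The forecaster reasoned that C5 should be strongly electrophilic and that O2 should act as the nucleophile. It expected C5-O2 to lead, as a partially formed single bond at the transition state. The forecaster judged O4 a rather weak nucleophile and expected O4-C7 to lag, with the two atoms still a long way apart. The forecaster thought the fluoromethyl group should make C7 more electrophilic and should make O2 less nucleophilic. The phenyl group on C1 should stabilise the charge building in the ketene fragment, in the forecaster's view. The forecaster reasoned that a very reactive ketene and a strongly exothermic step should put the transition state early. It guessed one figure for the barrier and one length for each new bond.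

Now we open the calculation and take it item by item. The optimised saddle point has a single imaginary frequency of 167i cm-1. We start on the side of O4. The structure there has O4-C7 at 2.15 Å at the transition state. The forecast of 2.30 Å for O4-C7 was 0.15 Å too long, which counts as a hit. Now the other new bond. Across the ring the same structure has C5-O2 at 2.13 Å. The forecast of 1.80 Å for C5-O2 was 0.33 Å too short. For scale, the finished ring has O4-C7 at 1.42 Å at the product end of the path and C5-O2 at 1.39 Å.

How far have the two bonds come? Bond orders are Wiberg bond orders in the IAO basis and charges are IAO charges, at B3LYP-D3(BJ)/def2-SVP. The saddle point carries an O4-C7 bond order of 0.18 at the transition state and a C5-O2 bond order of 0.18. O4-C7 has made 19% of its change in bond order, and C5-O2 has made 18% of its change in bond order. The blind forecast that the transition state would be early holds: the transition state is early. What of the path as a whole? Along the path the bonds change in one stage, and along the path C5-O2 and O4-C7 change together. At the transition state, O4-C7 and C5-O2 are about equally far along, with a synchronicity of 0.97 at the transition state. The blind forecast that C5-O2 would lead and O4-C7 would lag does not hold.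

The remaining bonds of partner A belong on the board too, and the saddle point has a C1-C9 bond order of 1.17 at the transition state, an O4-C1 bond order of 1.61 and a C9-C5 bond order of 1.49. In partner B we note a C7-O2 bond order of 1.70.

What does it cost to reach this geometry? Energies enter here. Unless something else is named, an energy here is an electronic energy at ωB97M-V/def2-TZVP on geometries from B3LYP-D3(BJ)/def2-SVP in the gas phase, and a barrier is counted from the separated molecules. On distortion, the electronic distortion energy of partner A at B3LYP-D3(BJ)/def2-SVP in the gas phase, 10.9 kcal/mol, is larger than that of partner B, 2.2 kcal/mol. Opposite that stands an electronic interaction energy of -14.8 kcal/mol between the two distorted partners at the transition state at B3LYP-D3(BJ)/def2-SVP in the gas phase. The whole step, from one side of the arrow to the other, has a reaction energy in electronic energy between the separate, relaxed molecules of the two sides at ωB97M-V/def2-TZVP//B3LYP-D3(BJ)/def2-SVP in the gas phase that comes to -33.5 kcal/mol.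

That leaves the height of the saddle point. The barrier in electronic energy above the separated molecules in the gas phase, always with the saddle point and the minima on both sides as optimised at B3LYP-D3(BJ)/def2-SVP, comes to 2.0 kcal/mol at M06-2X/6-31G(d), 5.5 kcal/mol at ωB97X-D/6-311+G(d,p) and 4.0 kcal/mol at ωB97M-V/def2-TZVP. The blind forecast of 11.0 kcal/mol for the barrier in electronic energy above the separated molecules at ωB97M-V/def2-TZVP//B3LYP-D3(BJ)/def2-SVP in the gas phase was 7.0 kcal/mol too high.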